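At the reactant end of the path I have two partners on the page and nothing new joined yet. The nitrone is `CC/[CH:6]=[N+:2](/C)[O-:3]`, the compound with the cyano group is `COC(=O)[C:9]#[N:7]`, and the step as drawn is `CC/[CH:6]=[N+:2](/C)[O-:3].COC(=O)[C:9]#[N:7]>>CC[C@@H:6]1[N:2](C)[O:3][C:9](C(=O)OC)=[N:7]1`.

The step drawn here, read from left to right, is a 1,3-dipolar cycloaddition of a nitrone to a cyano group.

Take the nitrone. C6 carries the ethyl group and one hydrogen and is double-bonded to N2. N2 carries a methyl group and a formal positive charge, and its third neighbour is O3, which holds the formal negative charge. Now the other partner: C9 is joined to N7 by a triple bond, and on its other side C9 carries the ester group.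

Two bonds form in this step, C6-N7 and O3-C9. The pairing is easy to read off the drawing: the carbon of the nitrone goes to the nitrogen of the cyano group, and the oxygen of the nitrone goes to the carbon of the cyano group. The drawn product is a ring of five atoms, running C6, N2, O3, C9, N7 and back to C6. C6-N2 drops to a single bond. N7-C9 is drawn triple on the left and double on the right. O3 ends up between N2 and C9, and N7 ends up bonded to C6 and C9 with nothing else on it. C6 now bears four different groups: its hydrogen, the ethyl group, N2 and N7. The ester group, the ethyl group and the methyl group are untouched in the drawing, and the ring as drawn carries neither formal charge. The drawing says what ends up joined to what; the calculation has to say the rest.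

Here the level is B3LYP-D3(BJ)/def2-SVP in the gas phase, energies are told in electronic energy and a barrier is measured from the complex of the two partners, save where something else is named. By bond order is meant the Wiberg bond order in the IAO basis, by charge the IAO charge.

Watch the pairs C6 with N7 and O3 with C9: once 3% of the stretch of the path in which the bonds change lies behind, the electronic energy at B3LYP-D3(BJ)/def2-SVP in the gas phase has come to 6.3 kcal/mol above the complex of the two partners; C6-N7 measures 2.59 Å (bond order 0.05), O3-C9 measures 2.46 Å (0.07).

Where does the transition state lie? The transition state is reached at 56% of the stretch of the path in which the bonds change. The climb to it comes to a barrier of 18.3 kcal/mol in electronic energy above the complex of the two partners at B3LYP-D3(BJ)/def2-SVP in the gas phase. Right beside that figure stands a barrier of 18.3 kcal/mol in electronic energy above the complex of the two partners at ωB97M-V/def2-TZVP//B3LYP-D3(BJ)/def2-SVP in the gas phase.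

How far have C6-N7 and O3-C9 come at that top, going by their bond orders? Early or late is judged here by the bond orders: on average the two forming bonds have come 40% of their way at the transition state (early under 40%, late over 60%), which makes it central; the place on the way, in per cent of the stretch, is a second measure.

Do C6-N7 and O3-C9 change together or one after the other? Along the path C6-N7 and O3-C9 change together. C6-N7 is half changed at 62% of the stretch of the path in which the bonds change, and O3-C9 is half changed at 62% of that stretch. The path runs in one stage.

Back to the pairs C6 with N7 and O3 with C9: once 100% of the stretch of the path in which the bonds change lies behind, the electronic energy at B3LYP-D3(BJ)/def2-SVP in the gas phase has come to 9.0 kcal/mol below the complex of the two partners; C6-N7 measures 1.51 Å (bond order 0.94), O3-C9 measures 1.38 Å (1.02). From the point at 100% of that stretch the energy has 7.2 kcal/mol yet to fall to the minimum at the product end of the path. The calculation gives a reaction energy of -16.2 kcal/mol in electronic energy between the minima at the two ends of the path at B3LYP-D3(BJ)/def2-SVP in the gas phase.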